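A ring of six atoms carries the bond changes at the saddle point of `CO[C:2]1=[CH:4][CH:3]=[CH:6]C1.C1COC([CH:1]=[O:9])O1>>CO[C@@:2]12C[C@@H:6]([CH:3]=[CH:4]1)[O:9][C@@H:1]2C1OCCO1`: C2, C4, C3 and C6 of the diene, with O9 and C1 of the carbonyl group. The step drawn here, read from left to right, is a hetero-Diels-Alder reaction of a diene with a heterodienophile.

The diene `CO[C:2]1=[CH:4][CH:3]=[CH:6]C1` has its double bonds in a five-membered ring, C2=C4 and C3=C6, and C2 carries the methoxy group. In the heterodienophile `[O:9]=[CH:1]C1OCCO1`, C1 is the aldehyde carbon, attached to a five-membered ring with two oxygen atoms, and O9 is its oxygen. Reading the two sides as drawn, C2-C1 forms and C6-O9 forms. C2-C4 drops to a single bond, C3-C6 drops to a single bond, and C1-O9 drops to a single bond, while C4-C3 rises to a double bond. The product `CO[C@:2]12[CH:4]=[CH:3][C@H:6](C1)[O:9][C@@H:1]2C1OCCO1` is bridged: the methylene carbon of the old ring is one bridge between C2 and C6, C4 and C3 are the second, and C1 and O9 are the third. The saddle point in question is exo.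

The saddle point and the minima on both sides were optimised at B3LYP-D3(BJ)/def2-SVP in the gas phase, and every further level is a single point on those structures. How high is the barrier at the level of the optimisation? What do the further levels give for the same saddle point, and by how much does each differ? Here the level is B3LYP-D3(BJ)/def2-SVP in the gas phase, energies are told in electronic energy and a barrier is measured from the separated molecules, save where something else is named.

The optimised saddle point stands at a barrier of 12.9 kcal/mol at B3LYP-D3(BJ)/def2-SVP in the gas phase, in electronic energy, above the separated molecules. A single point on these structures yields a barrier of 21.9 kcal/mol at B3LYP/def2-SVP//B3LYP-D3(BJ)/def2-SVP in the gas phase, in electronic energy, above the separated molecules. The remaining level comes out with a barrier of 21.3 kcal/mol at B3LYP/6-31G(d)//B3LYP-D3(BJ)/def2-SVP in the gas phase, in electronic energy, above the separated molecules.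

What of the step as a whole, from the reactants to the bridged product? The optimised minima give a -11.8 kcal/mol reaction energy at B3LYP-D3(BJ)/def2-SVP in the gas phase, in electronic energy, between the separate, relaxed molecules of the two sides. Single points on those minima yield a -3.0 kcal/mol reaction energy at B3LYP/def2-SVP//B3LYP-D3(BJ)/def2-SVP in the gas phase, in electronic energy, between the separate, relaxed molecules of the two sides. The remaining level comes out with a -3.3 kcal/mol reaction energy at B3LYP/6-31G(d)//B3LYP-D3(BJ)/def2-SVP in the gas phase, in electronic energy, between the separate, relaxed molecules of the two sides.

How large is each shift in the barrier, taken against the level of the optimisation and in the same order of levels? At B3LYP-D3(BJ)/def2-SVP, in electronic energy, the D3(BJ) dispersion term lowers the barrier, counted from the separated molecules, by 9.0 kcal/mol. For the remaining level, from B3LYP-D3(BJ)/def2-SVP to B3LYP/6-31G(d)//B3LYP-D3(BJ)/def2-SVP the barrier, counted from the separated molecules, rises by 8.4 kcal/mol; both barriers are in electronic energy in the gas phase.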